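`O=[N+]([O-])c1cccc([N+:6]([CH-:1][CH:8]=[CH2:5])=[CH2:3])c1`

Notes for later, starting from the drawing: the aryl ring on N6 has a nitro group meta to N6, and the two carbons at the chain ends, C3 and C5, are plain methylene carbons with no substituent beyond their hydrogens. The step as drawn is `O=[N+]([O-])c1cccc([N+:6]([CH-:1][CH:8]=[CH2:5])=[CH2:3])c1>>O=[N+]([O-])c1cccc([N:6]2[CH:1]=[CH:8][CH2:5][CH2:3]2)c1`. As drawn, from left to right, this step is a 1,5-electrocyclisation of a C-vinyl azomethine ylide. On the left stands one open-chain molecule, and its reacting part is a run of five atoms: C3, N6, C1, C8 and C5. N6 carries a formal plus charge and a double bond to C3; C1 carries a formal minus charge and a vinyl arm made of C8 and C5. On the right stands one molecule again, a five-membered ring with one nitrogen in it, and the aryl ring with its nitro group sits on that nitrogen. The new bond is C3-C5, a carbon-carbon single bond, and it closes the ring. The drawing shows no bond gone outright. N6-C3 drops to a single bond, C8-C5 drops to a single bond, and C1-C8 rises to a double bond. The formal charges at N6 and C1 are absent on the right, where C1 and C8 are the two alkene carbons of the ring and C3 and C5 are two ring methylene carbons joined to each other. A single level serves throughout, B3LYP-D3(BJ)/def2-SVP in the gas phase, for geometries and harmonic frequencies too; the two reaction energies told here are taken between the reactant and the product, each at its lowest located minimum, as the product side's energy less the reactant side's; in this class one molecule becomes another. A correction of +2.6 kcal/mol leads from this step's reaction energy of -45.4 kcal/mol in electronic energy to -42.8 kcal/mol with zero-point energy. Zero-point energy is what vibrations hold even at absolute zero; no molecule is gained or lost here, so the correction reflects stiffer or softer vibrations, not more or fewer of them. Over 14,077 computed steps of every class in which one molecule becomes another (up to 26 non-hydrogen atoms), the median correction is 0.0 kcal/mol, four in five from -0.9 kcal/mol to +1.8 kcal/mol; without a class to go by, the estimate is the electronic reaction energy itself, give or take 1.8 kcal/mol. Among 124 counted steps of this class the median correction is +2.1 kcal/mol; +1.8 kcal/mol to +2.5 kcal/mol holds four in five; this step's own correction lies over that range. With the class known, add 2.1 kcal/mol to a further step's electronic reaction energy to get the one with zero-point energy, with a margin of 0.4 kcal/mol (how far that range reaches from its median); what the margin covers is the correction's spread, not the error of a reaction energy. On this step the coarser rule adds nothing: -45.4 kcal/mol against -42.8 kcal/mol computed, 2.6 kcal/mol apart, outside the coarser rule's margin of 1.8 kcal/mol. With the class's median instead, -45.4 kcal/mol plus 2.1 kcal/mol makes -43.3 kcal/mol, 0.5 kcal/mol away from the computed -42.8 kcal/mol, outside the class's margin of 0.4 kcal/mol; of the two the class's rule lands nearer.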